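Start with the ring of five reacting atoms, and read it off the reaction as drawn: `FC(F)(F)[C:1]#[N+:3][O-:7].CC(C)(Br)[CH:4]=[O:6]>>CC(C)(Br)[C@H:4]1[O:7][N:3]=[C:1](C(F)(F)F)[O:6]1`. Walk round it with me: C1, N3, O7, C4, O6, and back to C1. What do you have on the left? In `[O-:7][N+:3]#[C:1]C(F)(F)F`, C1 carries the trifluoromethyl group and is triply bonded to N3, and N3 holds O7; N3 bears a positive formal charge and O7 a negative one. In `CC(C)(Br)[CH:4]=[O:6]`, the carbonyl carbon C4 stands next to the carbon that carries bromine and two methyl groups, and O6 is its oxygen. What must change? Two bonds form, C1-O6 and O7-C4, and O6-C4 drops to a single bond. On the right you find a ring of five atoms, with a double bond between N3 and C1.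

As drawn, from left to right, this step is a 1,3-dipolar cycloaddition of a nitrile oxide to a carbonyl group.

Now the open questions. How high is the barrier of this step? And when you quote that barrier, which number do you mean? Every figure below belongs to one and the same saddle point.

Unless something else is named, barriers are counted from the separated molecules and given in electronic energy, in the gas phase, at ωB97M-V/def2-TZVP//B3LYP-D3(BJ)/def2-SVP. How high, then? The calculation gives a 13.1 kcal/mol barrier at ωB97M-V/def2-TZVP//B3LYP-D3(BJ)/def2-SVP in the gas phase, in electronic energy, above the separated molecules.

What happens as you change the kind of energy? Begin with the vibrational zero point, which brings a 13.9 kcal/mol barrier at ωB97M-V/def2-TZVP//B3LYP-D3(BJ)/def2-SVP in the gas phase, in electronic energy with zero-point energy, above the separated molecules. The barrier, counted from the separated molecules, moves by 0.8 kcal/mol when electronic energy with zero-point energy takes the place of electronic energy at B3LYP-D3(BJ)/def2-SVP in the gas phase: the two values count as about the same. Next comes enthalpy, with a 13.4 kcal/mol barrier at ωB97M-V/def2-TZVP//B3LYP-D3(BJ)/def2-SVP in the gas phase, in enthalpy, above the separated molecules. The barrier, counted from the separated molecules, moves by 0.3 kcal/mol when enthalpy takes the place of electronic energy at B3LYP-D3(BJ)/def2-SVP in the gas phase: the two values count as about the same. And free energy? Here you meet a 27.5 kcal/mol barrier at ωB97M-V/def2-TZVP//B3LYP-D3(BJ)/def2-SVP in the gas phase, in free energy (harmonic, 1 atm), above the separated molecules. The barrier, counted from the separated molecules, rises by 14.4 kcal/mol when free energy (harmonic, 1 atm) takes the place of electronic energy at B3LYP-D3(BJ)/def2-SVP in the gas phase. Treat the low modes after Grimme and you read a 28.0 kcal/mol barrier at ωB97M-V/def2-TZVP//B3LYP-D3(BJ)/def2-SVP in the gas phase, in free energy (low modes after Grimme, 1 atm), above the separated molecules.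

One choice remains for you to make. A standard state is the agreed reference concentration at which each dissolved species is counted when its free energy is quoted. Switching the reference gives a 25.6 kcal/mol barrier at ωB97M-V/def2-TZVP//B3LYP-D3(BJ)/def2-SVP in the gas phase, in free energy (harmonic, 1 M), above the separated molecules. With the Grimme treatment you then have a 26.1 kcal/mol barrier at ωB97M-V/def2-TZVP//B3LYP-D3(BJ)/def2-SVP in the gas phase, in free energy (low modes after Grimme, 1 M), above the separated molecules.

Now hold the structures still and change the method instead. Keeping the structures of the saddle point and of the minima on both sides as B3LYP-D3(BJ)/def2-SVP gave them, the barrier in electronic energy above the separated molecules in the gas phase is 10.3 kcal/mol at B3LYP-D3(BJ)/def2-SVP, 11.9 kcal/mol at M06-2X/6-31G(d), 13.8 kcal/mol at ωB97X-D/def2-SVP and 13.1 kcal/mol at ωB97M-V/def2-TZVP. Take the shifts one at a time. With B3LYP-D3(BJ)/def2-SVP as the reference, M06-2X/6-31G(d)//B3LYP-D3(BJ)/def2-SVP gives a barrier, counted from the separated molecules, that is 1.6 kcal/mol higher, in electronic energy in the gas phase. With B3LYP-D3(BJ)/def2-SVP as the reference, ωB97X-D/def2-SVP//B3LYP-D3(BJ)/def2-SVP gives a barrier, counted from the separated molecules, that is 3.5 kcal/mol higher, in electronic energy in the gas phase.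

What about a surrounding medium? You have two continuum models for each of two media. For the first medium, the barrier, counted from the separated molecules, rises by 2.6 kcal/mol on the way from the gas phase into a conductor-like polarizable continuum model of acetonitrile, at B3LYP-D3(BJ)/def2-SVP, in electronic energy, and the barrier, counted from the separated molecules, rises by 2.3 kcal/mol on the way from the gas phase into the SMD (solvation model based on density) continuum model of acetonitrile, at B3LYP-D3(BJ)/def2-SVP, in electronic energy. For the second medium, the barrier, counted from the separated molecules, rises by 1.4 kcal/mol on the way from the gas phase into a conductor-like polarizable continuum model of toluene, at B3LYP-D3(BJ)/def2-SVP, in electronic energy, and the barrier, counted from the separated molecules, rises by 2.0 kcal/mol on the way from the gas phase into the SMD (solvation model based on density) continuum model of toluene, at B3LYP-D3(BJ)/def2-SVP, in electronic energy.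

Where does the step lead?

The step shows a reaction energy of -27.7 kcal/mol at B3LYP-D3(BJ)/def2-SVP in the gas phase, in electronic energy, between the minima at the two ends of the path.

It also has a reaction energy of -38.5 kcal/mol at ωB97M-V/def2-TZVP//B3LYP-D3(BJ)/def2-SVP in the gas phase, in electronic energy, between the minima at the two ends of the path.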